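I write both down: `C[C:12]1(C)NC(N)[C:2]1=O.[OH2:11]>>C[CH:12](C)NC(N)[C:2](=O)[OH:11]` as the first reaction, `C[C:3](O)=[O:4].[H]/[N:10]=[N:5]\N>>C[C:3]1(O)[O:4][N:5](N)[NH:10]1` as the second reaction. I take them one at a time and read everything off the drawings.

I start with the first reaction. Going in are `C[C:12]1(C)NC(N)[C:2]1=O` and water, `[OH2:11]`. The ketone holds a ring of four members: C12, the ring nitrogen, a ring carbon with an amino group on it, and C2. C12 carries two methyl groups. C2 carries the ketone oxygen. C12 and C2 are neighbours in the ring. Water brings O11 and H11, and another hydrogen that stays on O11.

Now the bonds. C12-C2 breaks, and the ring opens there. O11-H11 breaks, and water comes apart. C2-O11 forms. C12-H11 forms. I count again: two bonds form and two break. At the transition state the reacting atoms form a ring of four atoms.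

I follow the atoms one by one. H11 starts on O11 and ends on C12. O11 starts as the oxygen of the water molecule and ends on C2. C2 starts as a ketone carbon and ends as an acid carbon, with its carbonyl oxygen and a hydroxyl group through O11. C12 has no hydrogen at the start and one at the end, and with its two methyl groups it makes an isopropyl group on the nitrogen. The ring is gone. What stands at the end is the open chain `CC(C)NC(N)C(=O)O`. One carbon in it bears the amino group and the acid group, and that carbon is joined to the nitrogen with the isopropyl group.

Each barrier is counted from the separated molecules; all stand at ωB97M-V/def2-TZVP on geometries from B3LYP-D3(BJ)/def2-SVP in the gas phase. Temperature 298.15 K; zero-point and thermal terms from a frequency calculation at B3LYP-D3(BJ)/def2-SVP. From electronic energy to free energy, the first reaction's barrier in kcal/mol reads 54.5 (electronic energy), 54.6 (zero-point energy added), 52.9 (enthalpy), 65.0 (free energy, harmonic, 1 atm), 63.1 (free energy, low modes after Grimme, 1 M).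

Now the second reaction. Going in are `C[C:3](O)=[O:4]`, a carboxylic acid with a methyl group, and `[H]/[N:10]=[N:5]\N`, a chain of three nitrogens. C3 is the acid carbon and O4 is its carbonyl oxygen. C3 also bears the hydroxyl group and the methyl group. In the chain, N10 bears one hydrogen and has a double bond to N5. N5 bears an amino group.

I go through the bonds. C3-N10 forms. O4-N5 forms. C3-O4 drops to a single bond. N5-N10 drops to a single bond. I count again: two bonds form, and none breaks. The reacting atoms form a ring of four atoms at the transition state here too.

I trace the atoms. O4 starts with a double bond to C3 and ends with single bonds to C3 and N5. N10 starts with a double bond to N5 and ends with single bonds to N5 and C3. C3 ends with four single bonds: to the methyl group, the hydroxyl group, O4 and N10. N5 keeps its amino group, and N10 keeps its hydrogen. What stands at the end is `C[C:3]1(O)[NH:10][N:5](N)[O:4]1`, a ring of four members that runs C3, O4, N5, N10 and back to C3.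

For the second reaction, in kcal/mol: 52.7 in electronic energy, 54.7 with zero-point energy, 53.4 as an enthalpy, 67.8 as a free energy (harmonic, 1 atm), 65.8 as a free energy (low modes after Grimme, 1 M). Moving the standard state from 1 atm to 1 M lowers both free-energy barriers by 1.9 kcal/mol at 298.15 K (RT ln 24.46): in each reaction two molecules become one saddle point. Apart from the standard state, the last step moves the first reaction's barrier by 0.0 and the second's by -0.1 kcal/mol: the low modes' treatment after Grimme.

Back to the drawings. Each reaction has a ring of four members in it: the first reaction opens one, and the second reaction closes one. The first reaction ends with a carboxylic acid group, and the second reaction starts from one and uses up its carbonyl double bond. Two bonds form in each reaction. Two bonds break in the first reaction, and in the second reaction two double bonds drop to single bonds. All the drawn species are neutral. Side by side, the atoms at the changing bonds give me the line to draw: in the first reaction a hydrogen is among the atoms whose bonds form or break, in the second reaction none is; both start from two molecules and end as one; the two are paired because their electronic barriers lie within 5.0 kcal/mol, their heavy atoms within three, they share no molecule and are not of one class. In electronic energy the first reaction's barrier is the higher by 1.8 kcal/mol; in free energy (low modes after Grimme, 1 M) the second reaction's is, by 2.7 kcal/mol: the order has turned round. Step by step, the first reaction's barrier less the second's changes by -1.9 with zero-point energy, by -0.4 on the way to enthalpy, by -2.3 on the way to free energy and by +0.1 kcal/mol in the last step; a plus raises the first reaction's barrier against the second's. Of the four steps the step to free energy moves the gap most; in 42 of every 100 pairs of this kind (a hydrogen at the changing bonds in one reaction alone; both from two molecules to one) chosen as this one is, computed alike, in which one step leads at all, the same step leads. From enthalpy to free energy (harmonic, 1 atm) the second reaction's barrier shifts by +14.4 and the first reaction's by +12.1 kcal/mol; 2.3 kcal/mol lies between the two steps, and the higher one is the second reaction's. The first reaction's step from enthalpy to free energy (harmonic, 1 atm), +12.1 kcal/mol, by its parts: +10.2 from translation, +2.9 from rotation, -1.0 kcal/mol from vibrations. The second reaction's step from enthalpy to free energy (harmonic, 1 atm), +14.4 kcal/mol, by its parts: +10.7 from translation, +5.3 from rotation, -1.6 kcal/mol from vibrations. The gap between the two steps comes from the motion of whole molecules (translation and rotation), 2.9 kcal/mol; 0.6 kcal/mol of it is taken back by the vibrations; the larger of the two differences comes from the motion of whole molecules in 82 of 100 pairs of this kind in which this step leads. In this pair, as in 67 of 100 of its kind, the lower zero-point step is that of the reaction with a hydrogen among the atoms whose bonds form or break; here every pair of the kind is counted, whichever step leads, and only the two zero-point steps are compared.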